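On seeing the structures, the forecaster thought of a ring contraction that should cost dearly. The starting material is `C[c:2]1[cH:1][c:5](=[O:8])[n:3](C)[nH]1`, a five-membered ring with two neighbouring nitrogens, a carbonyl group at C5 and a methyl group at C2. The product is `C[N:3]1N[C:2]1(C)[CH:1]=[C:5]=[O:8]`, a three-membered ring of two nitrogens and C2, with a ketene chain hanging from C2. With the labels on the reacting atoms the step is written `C[c:2]1[nH][n:3](C)[c:5](=[O:8])[cH:1]1>>C[C:2]1([CH:1]=[C:5]=[O:8])N[N:3]1C`. The methyl-bearing nitrogen N3 lets go of the carbonyl carbon, so N3-C5 breaks. The same nitrogen attaches to the methyl-bearing ring carbon, so N3-C2 forms. C1 lies between C2 and C5, and so the reacting atoms N3, C2, C1 and C5 make up a ring of four atoms.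

The forecaster reasoned that every feature of the groups argues against this step. It reasoned that the delocalised five-membered ring would be given up and that the sharing of the lone pair on N3 with the carbonyl group would be destroyed. It thought that a small ring and a ketene should both be costly to make, and that the two methyl groups would be spectators offering nothing in return. The forecaster concluded that the barrier should lie above what a typical pericyclic reaction asks. The forecaster judged that the product would stand high above the starting material, so it expected a transition state that looks like the product. The forecaster pictured N3 bridging C2 and C5, with the new bond expected to be already rather short. It thought that the old bond should be stretched a good way but would still be in place, since in the forecaster's view the ketene could only finish forming once N3 has left.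

Now to the calculation, beginning with the geometry around the migrating nitrogen. In the starting ring the calculation gives N3-C5 at 1.41 Å at the reactant end of the path. At the saddle point the same contact is found as N3-C5 at 1.62 Å at the transition state. On this breaking bond, the forecast of 2.05 Å for N3-C5 was 0.43 Å too long. The bond being made can be followed from its other side, where the finished three-membered ring has N3-C2 at 1.44 Å at the product end of the path. The calculation gives N3-C2 at 1.71 Å at the transition state. On this forming bond, the forecast of 1.85 Å for N3-C2 was 0.14 Å too long, which counts as a hit. Set side by side, N3-C5 at the transition state, 1.62 Å, is shorter than N3-C2, 1.71 Å.

Lengths tell only part of how far the bonding has moved, and bond orders tell the rest. For what follows, the charges are IAO charges and the bond orders are of Wiberg's kind, in the IAO basis, at B3LYP-D3(BJ)/def2-SVP. The calculation finds N3-C2 with a bond order of 0.55 at the transition state and N3-C5 with a bond order of 0.70. Counted as progress, N3-C2 has made 54% of its change in bond order, and N3-C5 has made 36% of its change in bond order. The chain that becomes the ketene shows C2-C1 with a bond order of 1.18, C5-C1 with a bond order of 1.33 and C5-O8 with a bond order of 1.77. As for the course of the path, the path runs in one stage. For the two bonds at N3, on average the two forming and breaking bonds stand at 45% of their change in bond order at the transition state. On the position of the saddle point, the blind forecast that the transition state would be late does not hold: the saddle point is central.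

What remains is the cost in energy. A word on the convention: energies are given in electronic energy at ωB97M-V/def2-TZVP//B3LYP-D3(BJ)/def2-SVP in the gas phase, unless something else is named, and a barrier is counted from the minimum at the reactant end of the path. Between starting ring and ketene product the calculation gives a reaction energy in electronic energy between the minima at the two ends of the path at ωB97M-V/def2-TZVP//B3LYP-D3(BJ)/def2-SVP in the gas phase that comes to 54.5 kcal/mol. The height of the saddle point was evaluated with three functionals on one set of structures. The geometry method itself yields a barrier in electronic energy above the minimum at the reactant end of the path at B3LYP-D3(BJ)/def2-SVP in the gas phase that comes to 91.7 kcal/mol. The second functional yields a barrier in electronic energy above the minimum at the reactant end of the path at M06-2X/def2-TZVP//B3LYP-D3(BJ)/def2-SVP in the gas phase that comes to 89.0 kcal/mol. The third functional yields a barrier in electronic energy above the minimum at the reactant end of the path at ωB97M-V/def2-TZVP//B3LYP-D3(BJ)/def2-SVP in the gas phase that comes to 87.8 kcal/mol. On the barrier, the blind forecast of 70.0 kcal/mol for the barrier in electronic energy above the minimum at the reactant end of the path at ωB97M-V/def2-TZVP//B3LYP-D3(BJ)/def2-SVP in the gas phase was 17.8 kcal/mol too low.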